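`CC(=O)/[N:6]=[C:3](\[S-])[NH3+:4].[OH2:5]`

What does "the barrier" of this step mean, when one saddle point can be quoted as several different numbers? In the organic reactant, N6 carries an acetyl group and is double-bonded to C3. C3 also bears a sulfur with a negative formal charge and N4, which has three hydrogens, H4 among them, and a positive formal charge. The other reactant is a water molecule, O5 with H5 on it. The step runs `CC(=O)/[N:6]=[C:3](\[S-])[NH3+:4].[OH2:5]>>CC(=O)[NH:6][C:3](=S)[NH2:4].[OH2:5]`. As drawn, from left to right, this step is a proton transfer step of an addition of a nitrogen nucleophile to a heterocumulene (the proton moves in the zwitterion over one relay molecule). Two bonds form, H4-O5 and N6-H5, and two break, H4-N4 and O5-H5. O5 takes up H4 from N4 and hands H5 to N6, and a water molecule comes out at the end. N6-C3 drops to a single bond, the bond from C3 to sulfur rises to a double bond, and the product carries no formal charge on N4 or on sulfur. The acetyl group stays on N6 throughout.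

That leaves these questions open. From where is the climb to the saddle point counted, from the separated molecules or from the complex that they form? How far apart do those two zeros lie? What do other levels give on the same geometries? And where does the step lead?

To put a number on the climb, the level is ωB97M-V/def2-TZVP//B3LYP-D3(BJ)/ma-def2-SVP (with p functions on hydrogen) in a conductor-like polarizable continuum model of water and the energies are given in electronic energy, unless something else is named; a barrier is counted from the separated molecules; the geometries were optimised in that medium too. The calculation assigns the saddle point a barrier of 8.3 kcal/mol in electronic energy above the separated molecules at ωB97M-V/def2-TZVP//B3LYP-D3(BJ)/ma-def2-SVP (with p functions on hydrogen) in a conductor-like polarizable continuum model of water. The complex of the two reactants is a starting point of its own. Move the zero to it, and the same saddle point carries a barrier of 13.9 kcal/mol in electronic energy above the complex of the two partners at ωB97M-V/def2-TZVP//B3LYP-D3(BJ)/ma-def2-SVP (with p functions on hydrogen) in a conductor-like polarizable continuum model of water.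

The distance between the two zeros can be stated directly. For these two zeros, counted from the complex of the two partners the barrier in electronic energy at B3LYP-D3(BJ)/ma-def2-SVP (with p functions on hydrogen) in a conductor-like polarizable continuum model of water is 6.5 kcal/mol higher than counted from the separated molecules. One caution: in a basis of this size each partner borrows the other's basis functions once the two are close, which lowers the complex and the transition state by a few kcal/mol against the separated molecules (basis-set superposition).

Now the structures stay as they are, and the method behind the energy changes. The barrier in electronic energy above the separated molecules in a conductor-like polarizable continuum model of water, always with the saddle point and the minima on both sides as optimised at B3LYP-D3(BJ)/ma-def2-SVP (with p functions on hydrogen), comes to 4.6 kcal/mol at B3LYP-D3(BJ)/ma-def2-SVP (with p functions on hydrogen), 5.8 kcal/mol at B3LYP-D3(BJ)/def2-TZVP, 7.5 kcal/mol at M06-2X/def2-TZVP and 8.3 kcal/mol at ωB97M-V/def2-TZVP.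

What remains is the end of the path. The path closes with a reaction energy of -19.6 kcal/mol in electronic energy between the minima at the two ends of the path at B3LYP-D3(BJ)/ma-def2-SVP (with p functions on hydrogen) in a conductor-like polarizable continuum model of water. The step also shows a reaction energy of -19.5 kcal/mol in electronic energy between the minima at the two ends of the path at ωB97M-V/def2-TZVP//B3LYP-D3(BJ)/ma-def2-SVP (with p functions on hydrogen) in a conductor-like polarizable continuum model of water.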